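Here is the structure on our board: `[cH:4]1c([n:2]([c:6](-[c:3]2[cH:8]cc(Cl)cc2)[c:11]1-[c:12]1[cH:1]cc(c[c:7]1[Cl:9])Cl)CCS(C)(=O)=O)C(N1CCC(C(N)=O)(N2CCCCC2)CC1)=O`. We start at the methyl group of the sulfone and walk along the short chain to the pyrrole nitrogen N2. From there we go around the pyrrole ring, past the carbon that holds the amide and through C4, until we reach C11. That carbon holds the dichlorophenyl ring through C12, and C12-C11 is the bond we follow. The source of the energies and coordinates is OrbMol v2, which is a neural network potential. Next to the axis, C6 bears an aryl ring, C4 bears a hydrogen, C7 bears a chlorine and C1 bears a hydrogen. The step is a turn about the bond linking two aromatic rings, through the plane. Going through the plane brings C7 past C4 and C1 past C6.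

The forecaster took this passage for the gentler of those available, for chlorine slid past a small hydrogen while H1 met the neighbouring aryl group, and the far worse meeting of chlorine with that aryl group stayed out of it. Cl9 against H4 looked like a moderate clash, softened by the outward splay of the exocyclic angles of the pyrrole. H1 added further strain on the other side, though the forecaster reasoned that the chlorophenyl ring could turn almost upright to the pyrrole and offer H1 its face and ipso carbon instead of its edge. Bending at C11 and C12 was taken to relieve some of this, and regained conjugation with the electron-rich pyrrole to offset a little more. The amide and sulfone chain seemed too remote to matter beyond slight buttressing. For the resting form, the forecaster reasoned that the ortho chlorine and the adjacent aryl group forced a substantial twist, while conjugation kept the rings from standing perpendicular.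

Now we turn to the calculation. The scale is gas-phase electronic energy, from the first minimum. The path climbs over a barrier of 6.3 kcal/mol. The path started from a single starting conformer. The end lies at 0.5 kcal/mol against the start, which counts as level. The potential approximates ωB97M-V/def2-TZVPD. Next we read the geometry along the path. The twist of one ring against the other goes from about 55° in the form it leaves to 1° at the saddle and to about 55° in the form it reaches, and the torsion angle C7-C12-C11-C6 measures -179° in the transition structure. We then check the contacts on each side of the moving bond. Where C7 passes C4, Cl9···H4 closes to 2.42 Å in the transition structure, and where C1 passes C6, H1···C3 closes to 2.24 Å in the transition state. The angle C7-C12-C11 runs from 123° in the form it leaves to 126° at the transition state and to 123° in the form it reaches, while C12-C11 passes from 1.47 Å through 1.49 Å at the saddle to 1.47 Å. A turn about C6-C3 comes with the motion. We now set the forecast beside the calculation. The guess of 10.0 kcal/mol for the barrier was 3.7 kcal/mol too high, and for the twist at the start the guess was 60°, about 5° too wide. Only this passage was computed, not the one that brings C7 past C6.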